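In `C[CH:9]=[N+:2]=[N-:6].CC[C:3](C)=[S:4]>>CC[C@:3]1(C)[N:6]=[N:2][C@H:9](C)[S:4]1`, the bonds to be made are C9-S4 and N6-C3, and no bond between two labelled atoms is broken outright.

As drawn, from left to right, this step is a 1,3-dipolar cycloaddition of a diazo compound to a thiocarbonyl group.

The left-hand molecule is the diazo compound: C9 carries one methyl group and one hydrogen, N2 bears a formal positive charge and the terminal N6 a formal negative charge. The right-hand molecule is a thioketone, in which C3 carries one methyl group and one ethyl group and is doubly bonded to S4. C9-N2 drops to a single bond, and S4-C3 drops to a single bond. The one product is a neutral five-membered ring of S4, C9, N2, N6 and C3, with a nitrogen-nitrogen double bond and no formal charges. C3 and C9 each have four different neighbours in this ring compound, and both are drawn as stereocentres of defined configuration.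

Electronic energies in the gas phase are used throughout; both levels are run on one set of geometries, from B3LYP-D3(BJ)/def2-SVP; a reaction energy is the difference between the separate, relaxed molecules of the two sides. From B3LYP/def2-SVP to B3LYP-D3(BJ)/def2-SVP this step's reaction energy goes from -26.4 kcal/mol to -34.6 kcal/mol; that is a shift of -8.2 kcal/mol. Over 71 counted steps of this class, the same change of level shifts the reaction energy by -8.1 kcal/mol in the median, by -9.5 kcal/mol to -6.2 kcal/mol in eight of ten; among those counted, this step lies inside that span. With a further step of this class in hand, the estimate of the reaction energy at B3LYP-D3(BJ)/def2-SVP is the value at B3LYP/def2-SVP less 8.1 kcal/mol, with a margin of 1.9 kcal/mol, that span's farthest reach from its median; the margin tells how well the one level can stand in for the other in this class, not how accurate either is. For this step the rule yields -26.4 kcal/mol less 8.1 kcal/mol, that is -34.5 kcal/mol, against -34.6 kcal/mol at B3LYP-D3(BJ)/def2-SVP; 0.1 kcal/mol apart, inside the margin.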